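`C/[CH:8]=[CH:7]/[CH:9]=[CH2:5].N#C/[CH:2]=[CH:1]\C#N>>C[C@@H:8]1[CH:7]=[CH:9][CH2:5][C@H:2](C#N)[C@@H:1]1C#N`

`COC/[CH:8]=[CH:7]/[CH:9]=[CH2:5].N#C/[CH:2]=[CH:1]\C#N>>COC[C@@H:8]1[CH:7]=[CH:9][CH2:5][C@H:2](C#N)[C@@H:1]1C#N`

Read from left to right, both reactions drawn here are of one class: each is a Diels-Alder reaction.

The single change between the two drawings lies on C8: the methyl member carries a methyl group there, the methoxymethyl member a methoxymethyl group, a methylene carbon bonded to C8 and, through an ether oxygen, to a terminal methyl group. Everything else in the two drawings is the same. Each diene is an open chain of four carbons, C5, C9, C7 and C8, with double bonds C5-C9 and C7-C8; C5 is a methylene end, and the double bond at C8 is drawn trans. The partner in both reactions is one and the same molecule, an alkene with its double bond C2-C1 and one cyano group on each of these carbons, the two drawn cis. Two bonds form, C5-C2 and C8-C1, and no bond breaks. C5-C9, C7-C8 and C2-C1 each drop to a single bond, while C9-C7 rises to a double bond. The changed group stands directly on C8, an atom that receives a new bond. Each product is a cyclohexene, a ring of six carbons with its double bond between C7 and C9, cyano groups on the neighbours C1 and C2, and the methyl or methoxymethyl group on C8, next to C1.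

One set of geometries, from the gas phase, serves both media; either member's barrier starts from the separated molecules; the barriers are told in electronic energy, all of them at B3LYP-D3(BJ)/def2-SVP; no lower barrier is named where the two lie within 1.0 kcal/mol.

The barriers in the gas phase are 10.0 kcal/mol for the methyl member and 7.2 kcal/mol for the methoxymethyl member; the methoxymethyl member's is the lower by 2.8 kcal/mol.

In a conductor-like polarizable continuum model of acetonitrile one finds a barrier of 7.9 kcal/mol for the methyl member and of 6.9 kcal/mol for the methoxymethyl member: the two lie 1.0 kcal/mol apart, too close to call.

Going from the gas phase to the conductor-like model of acetonitrile, the barrier of the methyl member moves by -2.1 kcal/mol, that of the methoxymethyl member by -0.3 kcal/mol; taken as the methoxymethyl member's barrier less the methyl member's, the gap is -2.8 kcal/mol in the gas phase and -1.0 kcal/mol in the conductor-like model of acetonitrile, a move of 1.8 kcal/mol.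

Over 3,459 counted pairs, made of 3,704 reactions of this class, the median size of a barrier's move is 0.8 kcal/mol, that of a gap's move 0.4 kcal/mol; 1.0 kcal/mol or less holds for eight of ten gaps; of the 2,014 pairs whose gap is called in the gas phase, the order is kept in the conductor-like model of acetonitrile by 1,714, turned round by 3 and too close to call for 297; the count holds this pair too.

As for a further pair of this class, the gap in the conductor-like model of acetonitrile is estimated as the gap in the gas phase, plus or minus 1.0 kcal/mol in eight cases of ten; a single barrier is another matter: its median move, 0.8 kcal/mol, is at least twice the gap's, 0.4 kcal/mol; these numbers leave aside how near the continuum model comes to the truth.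

With 1.8 kcal/mol, the move of this pair's gap lies beyond the 1.0 kcal/mol that eight of ten keep; the order of the two is called in the gas phase and too close to call in the conductor-like model of acetonitrile.

How often such an estimate holds was counted on some computed cases of the class; for further cases it may hold less often.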